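Two bonds have to be made in `CCC[C:5]#[N+:9][S-:8].c1coc([CH:2]=[CH2:6])c1>>CCC[C:5]1=[N:9][S:8][C@@H:2](c2ccco2)[CH2:6]1`: C5-C6 and S8-C2. None has to be broken outright, but two bonds give up order on the way: C5-N9 drops to a double bond and C6-C2 drops to a single bond. As drawn, from left to right, this step is a 1,3-dipolar cycloaddition of a nitrile sulfide to an alkene.

One partner is `CCC[C:5]#[N+:9][S-:8]`. Its reacting part is the row C5, N9, S8. C5 is triple-bonded to N9, N9 carries a formal plus charge, and S8, at the open end of the row, carries a formal minus charge. C5 bears the propyl group, an unbranched saturated chain, and has no hydrogen.

The other partner is `[CH2:6]=[CH:2]c1ccco1`, a furan ring with a vinyl group on the ring carbon next to the oxygen. The vinyl group supplies the two alkene carbons. C2 is the inner one, bonded to the furan ring and carrying one hydrogen. C6 is the outer methylene end, carrying two hydrogens and no other group. The furan ring therefore stands directly on a reacting atom.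

The drawing fixes which end meets which. C5, with its propyl group, joins the methylene end C6, and S8 joins C2, the carbon with the furan ring.

The product is `CCC[C:5]1=[N:9][S:8][C@@H:2](c2ccco2)[CH2:6]1`, a five-membered ring of one sulfur, one nitrogen and three carbons. Going round it from C5 one passes N9, S8, C2 and C6, and C6 closes back on C5. C5 keeps the propyl group and holds a double bond to N9. S8 is bonded to N9 and C2, and C6 is a methylene group between C2 and C5. The formal charges are gone: N9 and S8 are neutral as drawn. C2 keeps its hydrogen and its furan ring and is now a stereocentre, drawn with one configuration. The furan ring and the propyl group come through unchanged as drawn.

How far a bond has come means the share that it has made of its change in Wiberg bond order between the path's two ends; energies are electronic, at B3LYP-D3(BJ)/def2-SVP, in the gas phase, counted from the complex of the two partners. This step's barrier is 12.7 kcal/mol and its reaction energy -29.1 kcal/mol. At the saddle point C5-C6 measures 2.17 Å (bond order 0.31) and S8-C2 measures 2.95 Å (bond order 0.19). On the mean the two forming bonds have come 26% of their way at the saddle point; the 410 steps of its class computed alike show a median of 27%, eight of ten between 22% and 32%: this step lies inside that span. These steps split at their median reaction energy, -33.6 kcal/mol: the more downhill half has its saddle points at a median of 26%, the other half at 29%: in this class the bonds have come less far at the saddle points of the more downhill steps; this step is of the less downhill half. Three classes computed alike, in the order of their median reaction energies, each with that median and with the median of how far the bonds have come at its saddle points: this step's class, 410 steps: -33.6 kcal/mol, 27%; a 1,3-dipolar cycloaddition of an azimine to an alkene, 45 steps: -26.9 kcal/mol, 39%; a 1,5-electrocyclisation of a vinyldiazo compound to a 3H-pyrazole, 58 steps: -2.4 kcal/mol, 41%. On a next step of this step's class allow for 5 points to either side of the class's median: eight of ten or more of its steps lie within that; less far the more downhill that next step is. With the geometries unchanged, a better level, ωB97M-V/def2-TZVP, gives this step a barrier of 17.3 kcal/mol and a reaction energy of -38.1 kcal/mol. At ωB97M-V/def2-TZVP the median reaction energy for this step's class would be about -44 kcal/mol in place of -33.6 kcal/mol. At ωB97M-V/def2-TZVP the median reaction energy for the 1,5-electrocyclisation of a vinyldiazo compound to a 3H-pyrazole would be about -9 kcal/mol in place of -2.4 kcal/mol.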